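`C[C:7]([CH3:9])=[C:8](C)[C:2](C1CC1)=[O:5]>>C[C:7](=[CH2:9])/[C:8](C)=[C:2](/C1CC1)[OH:5]`

`C[C:7]([CH3:9])=[C:8](C)[C:2](C(F)(F)F)=[O:5]>>C[C:7](=[CH2:9])/[C:8](C)=[C:2](/C(F)(F)F)[OH:5]`

Taken from left to right as drawn, each of the two reactions is a [1,5] sigmatropic shift of hydrogen from a methyl group, cis to the carbonyl group, to the oxygen of an enone or enal, giving a dienol.

A single group separates the two reactions: the cyclopropyl member carries a cyclopropyl group on C2, and the trifluoromethyl member carries a trifluoromethyl group at that position. On the left-hand side of each reaction stands an enone, in which C2 is double-bonded to O5 and singly bonded to C8, C8 is double-bonded to C7, and C7 bears the methyl carbon C9, which holds H9. On the right-hand side stands the dienol, with the former H9 on O5 as a hydroxyl group on C2, and with C9 as a methylene end on C7. For both members, the H9-O5 bond forms and the H9-C9 bond breaks. Among the carbon and oxygen atoms, C9-C7 rises to a double bond, C7-C8 drops to a single bond, C8-C2 rises to a double bond, and C2-O5 drops to a single bond. On both sides the changed group is attached to C2, so it sits directly on an atom whose bonds change. It stands next to C8 and O5, while C7 and C9 lie further off, reached through C8.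

The four reaction energies are computed at B3LYP-D3(BJ)/def2-SVP for the gas phase; which member has the lower, that is the more negative, reaction energy is said only for differences above 1.0 kcal/mol; reactants and products keep the structures optimised at B3LYP-D3(BJ)/def2-SVP, where their harmonic frequencies are computed as well; a reaction energy is, for both members, the difference between the reactant and the product, each at its lowest located minimum, left-hand side subtracted from right-hand side; in the free energies the temperature is 298.15 K and each molecule is an ideal gas at 1 atm.

The cyclopropyl member has a reaction energy of 12.1 kcal/mol in electronic energy, the trifluoromethyl member one of 9.7 kcal/mol: a difference of 2.4 kcal/mol, and the trifluoromethyl member lies lower.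

In free energy the cyclopropyl member shows a reaction energy of 13.3 kcal/mol, the trifluoromethyl member one of 11.0 kcal/mol; the trifluoromethyl member's reaction energy is the lower of the two, by 2.3 kcal/mol.

The difference, the trifluoromethyl member's reaction energy less the cyclopropyl member's, is what a formal exchange would cost or give: the trifluoromethyl member's reaction forwards together with the cyclopropyl member's backwards.

The step from electronic energy to free energy changes the reaction energy of the cyclopropyl member by +1.2 kcal/mol and that of the trifluoromethyl member by +1.3 kcal/mol; the difference between the two changes by 0.1 kcal/mol, from -2.4 kcal/mol to -2.3 kcal/mol.

The count for this class covers 148 pairs built from 120 reactions: by size, reaction energies shift by 1.3 kcal/mol in the median and differences change by 0.3 kcal/mol; eight in ten differences change by no more than 0.5 kcal/mol; for the 89 pairs that can be ranked in electronic energy, the ranking in free energy is the same in 77, reversed in none and too close to call in 12; this pair is one of the pairs counted for the class.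

If a pair is a new one of this class, the difference in electronic energy is kept as the estimate in free energy, with 0.5 kcal/mol either way covering eight cases out of ten; in 77 of the 89 ranked pairs the lower member stays the same; a difference changes by 0.3 kcal/mol in the median, a reaction energy on its own shifts by 1.3 kcal/mol: at least twice as much; the accuracy of the harmonic treatment is not what these counts test.

The rule, applied to this pair, misses by 0.1 kcal/mol, within the 0.5 kcal/mol allowed; the trifluoromethyl member stays the lower member, in electronic energy and in free energy.

How often such an estimate holds was counted on some computed cases of the class; for further cases it may hold less often.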